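`CC[N+:1](=[CH2:4])[O-:3].C[C:6](C)=[CH:9]C(F)(F)F`

Five atoms make up the ring in which the bonds change: C4, N1 and O3 from one partner, C6 and C9 from the other. The reaction as drawn is `CC[N+:1](=[CH2:4])[O-:3].C[C:6](C)=[CH:9]C(F)(F)F>>CC[N:1]1[CH2:4][C:6](C)(C)[C@@H:9](C(F)(F)F)[O:3]1`. The step drawn here, read from left to right, is a 1,3-dipolar cycloaddition of a nitrone to an alkene. The nitrone `CC[N+:1](=[CH2:4])[O-:3]` has an ethyl group on N1, which carries the formal positive charge; O3 carries the formal negative charge, and C4 is a methylene end joined to N1 by a double bond. The alkene `C[C:6](C)=[CH:9]C(F)(F)F` has two methyl groups on C6, while C9 bears one hydrogen and the trifluoromethyl group. In the product `CC[N:1]1[CH2:4][C:6](C)(C)[C@@H:9](C(F)(F)F)[O:3]1` the ring runs N1, C4, C6, C9, O3 and back to N1; it carries the ethyl group on N1, both methyl groups on C6 and the trifluoromethyl group on C9, which is a stereocentre as drawn.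

Reading the two sides of the reaction against each other, C4-C6 forms and O3-C9 forms, which makes two new bonds. C4-N1 drops to a single bond, and C6-C9 drops to a single bond. The transition state treated here is the exo one, with the trifluoromethyl group as the reference group.

Throughout what comes, the level is B3LYP-D3(BJ)/def2-SVP in the gas phase, the energies are given in electronic energy and a barrier is counted from the complex of the two partners, unless something else is named. Bond orders are Wiberg bond orders in the IAO basis. Along the path the bonds change in one stage.

Following the path from the reactant end toward the product end, the place to settle is the transition state. Where on the way does it lie? The transition state comes at 47% of the stretch of the path in which the bonds change. How high does that transition state stand? The calculation finds a barrier of 16.7 kcal/mol above the complex of the two partners, in electronic energy at B3LYP-D3(BJ)/def2-SVP in the gas phase, and beside it stands a barrier of 19.3 kcal/mol above the complex of the two partners, in electronic energy at ωB97M-V/def2-TZVP//B3LYP-D3(BJ)/def2-SVP in the gas phase. How far have the two forming bonds come at the transition state? At the transition state the two forming bonds stand, on average, at 40% of their change in bond order; under 40% counts as early and over 60% as late, so it is central; the per cent of the stretch measures something else, the place on the way.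

Along the path, the bonds to read are C4-C6 and O3-C9, and the point at 51% of the stretch of the path in which the bonds change has an electronic energy at B3LYP-D3(BJ)/def2-SVP in the gas phase of 16.5 kcal/mol above the complex of the two partners, with 2.04 Å for C4-C6 (bond order 0.50), 2.09 Å for O3-C9 (0.40). C4, C6, O3 and C9 remain the atoms to follow, and the point at 99% of that stretch has an energy of -12.3 kcal/mol, with 1.57 Å for C4-C6 (bond order 0.94), 1.53 Å for O3-C9 (0.90). The path goes on beyond the point at 99% of that stretch: the energy there is still 8.4 kcal/mol above the minimum at the product end of the path. For the step as a whole the calculation arrives at a reaction energy that comes to -20.7 kcal/mol between the minima at the two ends of the path, in electronic energy at B3LYP-D3(BJ)/def2-SVP in the gas phase.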